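The partner is the same in both reactions: `COC(=O)[C:1](F)=[CH2:7]`, with a fluorine atom and an ester group on C1 and two hydrogens on C7. One diene is `FC(F)(F)[C:5]([CH:4]=[CH2:3])=[CH2:2]`, the other `C[C:5]([CH:4]=[CH2:3])=[CH2:2]`. They differ only in the group on C5: trifluoromethyl in one, methyl in the other.

Where does that group stand relative to the reacting atoms? Drawn in full, the trifluoromethyl case runs `FC(F)(F)[C:5]([CH:4]=[CH2:3])=[CH2:2].COC(=O)[C:1](F)=[CH2:7]>>COC(=O)[C@:1]1(F)[CH2:3][CH:4]=[C:5](C(F)(F)F)[CH2:2][CH2:7]1`. C3-C1 and C2-C7 form and close a ring of six atoms. C5 is an end of neither new bond; it stands right next to C2, one end of C2-C7.

What should the group on C5 do to the barrier? The forecaster reasoned that the diene would have to supply electrons at C2 and C3 to an electron-accepting dienophile. It reasoned that a methyl group on C5 would donate, raising the diene's occupied orbital and placing extra density at C2. The forecaster expected a trifluoromethyl group to pull density out of the diene and to weaken the match with the dienophile. The forecaster concluded that the methyl member would have the lower barrier, and that the trifluoromethyl group's deactivation would open a definite gap.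

The level is ωB97M-V/def2-TZVP//B3LYP-D3(BJ)/def2-SVP in the gas phase, the energies are given in electronic energy and a barrier is counted from the separated molecules, unless something else is named. The order of the two: the blind forecast that the methyl member would have the lower barrier does not hold: the barrier in electronic energy above the separated molecules at ωB97M-V/def2-TZVP//B3LYP-D3(BJ)/def2-SVP in the gas phase for the trifluoromethyl member, 17.2 kcal/mol, is lower than that for the methyl member, 19.5 kcal/mol. From one member to the other, the barrier in electronic energy above the separated molecules at ωB97M-V/def2-TZVP//B3LYP-D3(BJ)/def2-SVP in the gas phase of the trifluoromethyl member lies 2.3 kcal/mol below that of the methyl member. On the size of that gap, the blind forecast of 2.5 kcal/mol for the gap by which the methyl member would lie below the other, both barriers taken in electronic energy above the separated molecules at ωB97M-V/def2-TZVP//B3LYP-D3(BJ)/def2-SVP in the gas phase, came out 4.8 kcal/mol too large.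

What do the two transition states look like? Each is exo, with the ester carbonyl s-cis to the reacting C1-C7 double bond, and has six reacting atoms in its ring. Charges are IAO charges and bond orders are Wiberg bond orders in the IAO basis, at B3LYP-D3(BJ)/def2-SVP.

The group stands on C5, next to C2. The bond to look at now is C2-C7, beside its partner C3-C1. In the optimised structure, C2-C7 at the transition state of the trifluoromethyl member, 2.10 Å, is shorter than C3-C1, 2.47 Å. For the methyl diene, C3-C1 at the transition state of the methyl member, 2.46 Å, is longer than C2-C7, 2.10 Å. At the transition state of the trifluoromethyl member, C3-C1 is less advanced than C2-C7, and C2-C7 is further along than C3-C1 at the transition state of the methyl member. Along the path, the transition state is early in both members.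

How do the atoms of the new bonds compare between the two? The two members are about the same in the C3-C1 distance, the C2-C7 distance, the charge on C3 and the charge on C7, all at the transition state. C2 carries a charge of -0.23 e on C2 at the transition state of the trifluoromethyl member, set against a charge of -0.25 e on C2 at the transition state of the methyl member. On C1 stands a charge of 0.24 e on C1 at the transition state of the trifluoromethyl member, set against a charge of 0.22 e on C1 at the transition state of the methyl member.

Where does the step end? The reaction energy in electronic energy between the separate, relaxed molecules of the two sides at ωB97M-V/def2-TZVP//B3LYP-D3(BJ)/def2-SVP in the gas phase for the trifluoromethyl member, -52.6 kcal/mol, is lower than that for the methyl member, -49.8 kcal/mol.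

One look back at the barriers remains: the barrier in electronic energy above the separated molecules at B3LYP-D3(BJ)/def2-SVP in the gas phase for the trifluoromethyl member, 10.2 kcal/mol, is lower than that for the methyl member, 12.5 kcal/mol.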